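`O=[N+]([O-])c1ccc([C:3]#[N+:7][CH2-:9])cc1.c1coc([C:5]#[CH:2])c1`

I start with what is drawn. C3 carries a benzene ring with a nitro group at the para position. C3 is triple-bonded to N7, which bears the positive charge. N7 is joined to C9, a methylene end with the negative charge. In the second molecule, C5 carries a furan ring and is triple-bonded to C2, a terminal carbon with one hydrogen.

I write the step down: `O=[N+]([O-])c1ccc([C:3]#[N+:7][CH2-:9])cc1.c1coc([C:5]#[CH:2])c1>>O=[N+]([O-])c1ccc([C:3]2=[N:7][CH2:9][CH:2]=[C:5]2c2ccco2)cc1`.

The step drawn here, read from left to right, is a 1,3-dipolar cycloaddition of a nitrile ylide to an alkyne.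

I read the bonds off this drawing. C3-C5 forms. C9-C2 forms. C5-C2 and C3-N7 are each drawn triple on the left and double on the right. The new ring holds C3, N7, C9, C2 and C5, so it has five atoms.

Now the open questions. How high is the barrier of this step? Is that one number, or several? What happens to it when I change the kind of energy? What happens when I change the level? I keep one saddle point and one pair of separated molecules throughout, and I take these questions in turn.

I fix my convention now. Energies are given in electronic energy at ωB97M-V/def2-TZVP//B3LYP-D3(BJ)/def2-SVP in the gas phase, unless something else is named, and a barrier is counted from the separated molecules.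

So I begin with the bare value. The calculation finds a barrier of 6.2 kcal/mol in electronic energy above the separated molecules at ωB97M-V/def2-TZVP//B3LYP-D3(BJ)/def2-SVP in the gas phase.

I go through the kinds of energy in order. Zero-point energy comes next, and I note a barrier of 6.7 kcal/mol in electronic energy with zero-point energy above the separated molecules at ωB97M-V/def2-TZVP//B3LYP-D3(BJ)/def2-SVP in the gas phase. Then enthalpy, where I note a barrier of 6.5 kcal/mol in enthalpy above the separated molecules at ωB97M-V/def2-TZVP//B3LYP-D3(BJ)/def2-SVP in the gas phase. Now free energy with harmonic modes, which gives a barrier of 19.4 kcal/mol in free energy (harmonic, 1 atm) above the separated molecules at ωB97M-V/def2-TZVP//B3LYP-D3(BJ)/def2-SVP in the gas phase. I treat the low modes after Grimme and write down a barrier of 20.5 kcal/mol in free energy (low modes after Grimme, 1 atm) above the separated molecules at ωB97M-V/def2-TZVP//B3LYP-D3(BJ)/def2-SVP in the gas phase.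

One choice remains, the standard state. The standard state names the fixed reference at which every species is counted, and for dissolved molecules that reference is a concentration. I switch to the molar standard state with harmonic modes and get a barrier of 17.5 kcal/mol in free energy (harmonic, 1 M) above the separated molecules at ωB97M-V/def2-TZVP//B3LYP-D3(BJ)/def2-SVP in the gas phase. With the low modes after Grimme, that standard state gives a barrier of 18.6 kcal/mol in free energy (low modes after Grimme, 1 M) above the separated molecules at ωB97M-V/def2-TZVP//B3LYP-D3(BJ)/def2-SVP in the gas phase.

I go back to electronic energy, keep the geometries and change the level. Side by side, the barrier in electronic energy above the separated molecules in the gas phase, always with the saddle point and the minima on both sides as optimised at B3LYP-D3(BJ)/def2-SVP, comes to 2.1 kcal/mol at B3LYP-D3(BJ)/def2-SVP, 4.4 kcal/mol at M06-2X/6-311+G(d,p), 6.4 kcal/mol at M06-2X/def2-TZVP, 5.9 kcal/mol at ωB97X-D/6-311+G(d,p) and 6.2 kcal/mol at ωB97M-V/def2-TZVP.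

Now I set each level against the level of the geometry. For the first comparison, going from B3LYP-D3(BJ)/def2-SVP to M06-2X/6-311+G(d,p)//B3LYP-D3(BJ)/def2-SVP, in electronic energy in the gas phase, raises the barrier, counted from the separated molecules, by 2.3 kcal/mol. For the second, going from B3LYP-D3(BJ)/def2-SVP to M06-2X/def2-TZVP//B3LYP-D3(BJ)/def2-SVP, in electronic energy in the gas phase, raises the barrier, counted from the separated molecules, by 4.3 kcal/mol. For the third, going from B3LYP-D3(BJ)/def2-SVP to ωB97X-D/6-311+G(d,p)//B3LYP-D3(BJ)/def2-SVP, in electronic energy in the gas phase, raises the barrier, counted from the separated molecules, by 3.8 kcal/mol.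

Where does the step lead? It leads to the five-membered ring `O=[N+]([O-])c1ccc(C2=NCC=C2c2ccco2)cc1`.

The step shows a -83.4 kcal/mol reaction energy in electronic energy between the minima at the two ends of the path at B3LYP-D3(BJ)/def2-SVP in the gas phase.

The step has a -90.3 kcal/mol reaction energy in electronic energy between the minima at the two ends of the path at ωB97M-V/def2-TZVP//B3LYP-D3(BJ)/def2-SVP in the gas phase.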